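What does this step build, atom by atom, from its two molecules?

Take the drawing and read the groups at its reacting atoms: `CC(=O)[C:8]#[N+:6][O-:2].C[C:3]#[C:7]Br>>CC(=O)[c:8]1[n:6][o:2][c:7](Br)[c:3]1C`.

As drawn, from left to right, this step is a 1,3-dipolar cycloaddition of a nitrile oxide to an alkyne.

The nitrile oxide is `CC(=O)[C:8]#[N+:6][O-:2]`. Its C8 bears an acetyl group and is joined by a triple bond to N6, which carries a formal positive charge. N6 is joined in turn to O2, which carries a formal negative charge. The other reactant, `C[C:3]#[C:7]Br`, is the alkyne. Its triple bond links C3, which bears a methyl group, to C7, which bears a bromine atom. Each end of that triple bond carries one substituent.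

The product side holds a single molecule, `CC(=O)[c:8]1[n:6][o:2][c:7](Br)[c:3]1C`, with a five-membered ring made of C8, N6, O2, C7 and C3. It carries no formal charge. No bond breaks as drawn. The triple bonds of both reactants are gone: C8-N6 and C3-C7 are ring bonds in the product. Two bonds are new on this side. C8-C3 joins the acetyl-bearing carbon to the methyl-bearing carbon, and O2-C7 joins the oxygen to the bromine-bearing carbon.

The comparison is of electronic energies in the gas phase; a reaction energy is the difference between the separate, relaxed molecules of the two sides; both levels are run on one set of geometries, from B3LYP-D3(BJ)/def2-SVP.

For this step the calculation gives a reaction energy of -84.6 kcal/mol at B3LYP-D3(BJ)/def2-SVP and of -89.3 kcal/mol at ωB97M-V/def2-TZVP, a shift of -4.7 kcal/mol.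

Among the 231 steps counted for this class, the median shift is -3.5 kcal/mol and eight of ten fall between -4.5 kcal/mol and -2.6 kcal/mol; this step, one of those counted, lies under that span.

As to a further step of the class, its reaction energy at B3LYP-D3(BJ)/def2-SVP less 3.5 kcal/mol stands for the one at ωB97M-V/def2-TZVP, usually to within 1.0 kcal/mol, as far as that span reaches from the median; it is the shift's spread that the margin measures: how near either level comes to the true value is another matter.

Worked on this step, -84.6 kcal/mol less 3.5 kcal/mol makes -88.1 kcal/mol; the value computed at ωB97M-V/def2-TZVP is -89.3 kcal/mol, 1.2 kcal/mol away, outside the margin.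

How often such an estimate holds was counted on some computed cases of the class; for further cases it may hold less often.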